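How does `COC(=O)[C:6]1=[C:2](c2cccc(C#N)c2)[C@@H:7]2O[C@H:4]1[CH:9]=[CH:1]2>>COC(=O)[C:6]#[C:2]c1cccc(C#N)c1.o1[cH:7][cH:1][cH:9][cH:4]1` run, how high is its barrier, and what does its transition state look like?

Seeing the bridged reactant, the forecaster thought that the part holding the oxygen should regain the furan ring and the former ring alkene should become a triple bond. That first thought is a good place to begin, so let us name the step and then read the drawing with care.

As drawn, from left to right, this step is a retro-Diels-Alder loss of an alkyne from a 7-oxanorbornadiene to a furan.

Take the reactant atom by atom. C7 and C4 are the bridgeheads, and the ring oxygen joins them. C6 carries the ester group, C2 carries the cyanophenyl ring, and these two carbons share one double bond of the six-membered ring. C1 and C9 share the other double bond. C7-C2 and C4-C6 are the two bonds that break, and no bond forms between the two products. In the furan C7-C1 and C9-C4 rise to double bonds while C1-C9 drops to a single bond. On the other side C6-C2 rises to a triple bond.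

Now, how high should the climb be? The forecaster reasoned that the returning furan ring and the split into two molecules should push the step downhill. It concluded that this push should keep the barrier down.

Then comes the question of the stretched bonds. The forecaster reasoned that the ester on C6 should draw electrons from the alkene and concentrate the empty orbital on C2. The forecaster concluded that C4-C6 should be the more stretched bond at the transition state and that C7-C2 should be the shorter one.

Last, the forecaster expected a central transition state. It reasoned that the two bonds should be only partly broken while the furan ring should not yet have flattened and the alkyne carbons should not yet have gone linear.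

Now we can open the calculation, one item at a time. Our convention comes first: the level is PBE0-D3(BJ)/def2-TZVP//B3LYP-D3(BJ)/def2-SVP in the gas phase and the energies are given in free energy (low modes after Grimme, 1 M), unless something else is named; a barrier is counted from the reactant at its lowest located minimum.

Take the barrier, with each functional in turn. On the geometries optimised at B3LYP-D3(BJ)/def2-SVP, the saddle point's and those of the minima on both sides, the barrier in free energy (low modes after Grimme, 1 M) above the reactant at its lowest located minimum in the gas phase comes to 32.1 kcal/mol at B3LYP-D3(BJ)/def2-SVP, 32.9 kcal/mol at B3LYP-D3(BJ)/6-31G(d), 30.4 kcal/mol at B3LYP-D3(BJ)/def2-TZVP, 38.0 kcal/mol at ωB97M-V/def2-TZVP and 37.0 kcal/mol at PBE0-D3(BJ)/def2-TZVP. The blind forecast of 27.0 kcal/mol for the barrier in free energy (low modes after Grimme, 1 M) above the reactant at its lowest located minimum at PBE0-D3(BJ)/def2-TZVP//B3LYP-D3(BJ)/def2-SVP in the gas phase was 10.0 kcal/mol too low.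

Turn next to the geometry, and start from the reactant, where the two drawn single bonds show a C7-C2 distance of 1.57 Å at the reactant end of the path and a C4-C6 distance of 1.55 Å. Move to the saddle point, and the optimised structure has a C7-C2 distance of 2.33 Å at the transition state. The forecast of 2.15 Å for C7-C2 was 0.18 Å too short. For C4-C6 the same structure shows a C4-C6 distance of 2.10 Å. Concerning this bond, the forecast of 2.35 Å for C4-C6 was 0.25 Å too long.

Lengths are one measure, and we need a second one for the electrons shared between atoms: by bond order is meant the Wiberg bond order in the IAO basis, by charge the IAO charge, at B3LYP-D3(BJ)/def2-SVP. The bond order of C7-C2 at the transition state, 0.31, is smaller than that of C4-C6, 0.39. Around the ring that becomes furan, the saddle point has a C7-C1 bond order of 1.35 at the transition state, a C9-C4 bond order of 1.31 and a C1-C9 bond order of 1.52. The alkyne carbons in the same structure share a C6-C2 bond order of 2.23.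

Finally, put these bond orders on a scale from reactant to product. C7-C2 has covered 67% of the way to its product bond order, and C4-C6 has covered 59% of the way to its product bond order. The pair of breaking bonds shows a synchronicity of 0.94 at the transition state. The path runs in one stage. On average the two breaking bonds stand at 63% of their change in bond order at the transition state. The blind forecast that the transition state would be central does not hold: the transition state is late.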